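Take the drawing and ask which groups sit on the reacting atoms and next to them: `[H]/N=[N+:3]1/C(=N/[H])[CH-:7][CH2:2]1>>[H]/N=C([CH:7]=[CH2:2])/[N:3]=N/[H]`. The steps of one class all share one pattern of changing bonds between the same elements; in this step a carbon-nitrogen bond breaks and a carbon-carbon single bond becomes a double bond; the members are steps that start from one molecule, taken from a public data set and computed anew. Membership goes by the changing bonds and by which of them share an atom, not by what else the molecule bears; the largest member has 10 non-hydrogen atoms. What is the reactant? It is a four-membered ring of N3, C2, C7 and one unlabelled carbon, with a formal positive charge on N3 and a formal negative charge on C7. What sits on N3? Outside the ring, N3 has a double bond to a nitrogen that bears one hydrogen. C2 is a methylene group, joined to N3 and to C7. C7 bears one hydrogen and is joined to the unlabelled carbon, which is bonded to N3 and has a double bond to another nitrogen with one hydrogen. Which bonds change? C2-N3 breaks, and the ring opens there. C7-C2 rises to a double bond. What is new in the product? It is an open chain with no formal charges. C7 and C2 now make up a vinyl group on the former ring carbon, with C2 as its terminal methylene, bonded to no nitrogen. N3 now bears only that carbon and its double-bonded nitrogen. In this class one molecule passes through the saddle point; its barriers here are measured from the minimum at the reactant end of the path, at B3LYP-D3(BJ)/def2-SVP, gas phase, on that level's own geometries and harmonic frequencies. The energy that vibrations keep at absolute zero, the zero-point energy, differs between starting point and saddle point: that difference is added to the electronic barrier. With zero-point energy the barrier of this step reads 8.6 kcal/mol, in electronic energy 9.7 kcal/mol: they differ by the correction, -1.1 kcal/mol. In the 74 steps counted for this class the median correction is -1.1 kcal/mol, four in five from -1.4 kcal/mol to -0.7 kcal/mol; this step's correction lies inside that range. With only the electronic barrier of a further step in hand: take off 1.1 kcal/mol, keep 0.4 kcal/mol as margin; at least four of five counted steps lay inside. For this step the median correction gives 8.6 kcal/mol, the computed barrier 8.6 kcal/mol: a gap of 0.0 kcal/mol, inside the margin.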